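On seeing the two structures, the forecaster thought of a cycloaddition in which two new sigma bonds would form in a single event. The drawn molecules allow that reading. Partner A is `[O-:5][N+:6]#[C:3]Br`, which bears C3, O5 and N6, and partner B is `CC(=O)O[C:8]1=[CH:7]CCC1`, which bears C7 and C8. In the product `CC(=O)O[C@@:8]12CCC[C@@H:7]1[O:5][N:6]=[C:3]2Br` a five-membered ring made of C3, N6, O5, C7 and C8 is fused to the cyclopentane, with the acetoxy group on C8 and the bromine on C3. As drawn, the bond C3-C8 forms, and so does O5-C7; the triple bond C3-N6 drops to a double bond and the double bond C8-C7 drops to a single bond.

The forecaster reasoned that the acetoxy oxygen should make C7 the nucleophilic end of the alkene. It reasoned that C3 should be the electrophilic end of the other molecule and O5 its nucleophilic end. The pairing of atoms was therefore expected to be an electronically mismatched one, and the forecaster concluded that the barrier should stand above that of the matched orientation. The forecaster argued that neither new bond would enjoy a polar head start, so that the two forming distances should be close. The contact to oxygen was expected to be slightly the longer of the two. The cost of uniting two molecules was expected to add to the free-energy barrier. The forecaster judged that both forming bonds would still be long relative to their final lengths, and it inferred that the saddle point should lie centrally along the path.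

Geometry comes before energy. In the calculation the path has a single stage, and the reacting atoms form a ring of five atoms at the saddle point. The optimised structure has C3-C8 at 2.28 Å at the transition state, against C3-C8 at 1.51 Å at the product end of the path. The blind forecast of 2.22 Å for C3-C8 at the transition state came out 0.06 Å too short, which counts as a hit. The second contact is found with O5-C7 at 2.42 Å, and the path ends with O5-C7 at 1.46 Å at the product end of the path. On this distance, the blind forecast of 2.30 Å for O5-C7 at the transition state came out 0.12 Å too short, which counts as a hit.

How high does this saddle point lie? A convention is needed here: unless something else is named, an energy here is a free energy (harmonic, 1 M) at ωB97X-D/def2-TZVP on geometries from B3LYP-D3(BJ)/def2-SVP in the gas phase, and a barrier is counted from the separated molecules. A split of the electronic energy into the contributions of the two molecules is available, and the 15.1 kcal/mol of electronic energy to distort partner A, the 5.8 kcal/mol of electronic energy to distort partner B and the electronic interaction energy of -14.1 kcal/mol between them add up to the barrier of 6.8 kcal/mol in electronic energy above the separated molecules at B3LYP-D3(BJ)/def2-SVP in the gas phase. The quantity that was asked for is the free energy, for which the calculation gives a barrier of 24.3 kcal/mol in free energy (harmonic, 1 M) above the separated molecules at ωB97X-D/def2-TZVP//B3LYP-D3(BJ)/def2-SVP in the gas phase. As to the height, the blind forecast of 25.0 kcal/mol for the barrier in free energy (harmonic, 1 M) above the separated molecules at ωB97X-D/def2-TZVP//B3LYP-D3(BJ)/def2-SVP in the gas phase came out 0.7 kcal/mol too high, which counts as a hit. The closing of the ring comes with a reaction energy in free energy (harmonic, 1 M) between the separate, relaxed molecules of the two sides at ωB97X-D/def2-TZVP//B3LYP-D3(BJ)/def2-SVP in the gas phase that comes to -39.6 kcal/mol.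

What remains is the place of the saddle point along the path, which is read from bond orders; the charges are IAO charges and the bond orders are of Wiberg's kind, in the IAO basis, at B3LYP-D3(BJ)/def2-SVP. The two new bonds show a bond order of 0.24 for C3-C8 at the transition state and a bond order of 0.18 for O5-C7. Beside them stand a bond order of 2.08 for C3-N6 and a bond order of 1.60 for C8-C7. Expressed as progress, on average the two forming bonds stand at 22% of their change in bond order. Concerning the position, the blind forecast that the transition state would be central does not hold: the saddle point is early.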